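`CC(=O)[N-:9]/[N+:5](C)=[N:3]/C.C/[CH:1]=[CH:8]/C`

N3-C1 and N9-C8 are the two bonds to be made in `CC(=O)[N-:9]/[N+:5](C)=[N:3]/C.C/[CH:1]=[CH:8]/C>>CC(=O)[N:9]1[N:5](C)[N:3](C)[C@H:1](C)[C@H:8]1C`.

As drawn, from left to right, this step is a 1,3-dipolar cycloaddition of an azimine to an alkene.

What is each molecule? The azimine is a chain of three nitrogens: N9, N5 and N3. N9 stands at one end, carries an acetyl group through its carbonyl carbon and bears the negative formal charge. N5, in the middle, carries a methyl group and the positive formal charge. A double bond joins N5 to N3, which carries a methyl group of its own. The alkene has a double bond between C1 and C8. Each of these carbons bears one methyl group and one hydrogen, and the two methyl groups are drawn trans across the double bond.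

Which bonds change besides the two new ones? The drawing breaks no bond: N3-N5 drops to a single bond, and C1-C8 drops to a single bond.

What is new in the product? A five-membered ring closes through N9, N5, N3, C1 and C8, and it carries no formal charge. Each of its three nitrogens now has three single bonds. C1 and C8 are now stereocentres, each bearing a methyl group, a hydrogen and a ring nitrogen.

Both barriers count from the separated molecules, at B3LYP-D3(BJ)/def2-SVP, with geometries and harmonic frequencies of that level, as ideal gases at 298.15 K and 1 atm each; in this class two molecules meet at the saddle point. To reach a free energy of activation the electronic barrier is corrected for zero-point energy, for thermal enthalpy and, through minus the temperature times its change, for entropy. In electronic energy the barrier is 7.9 kcal/mol, in free energy 23.4 kcal/mol: this step's correction comes to +15.5 kcal/mol. Taken alone the entropy term amounts to +14.6 kcal/mol; joining two freely moving molecules into one unit at the saddle point trades translation and rotation for vibration. In the 198 steps counted for this class the median correction is +15.4 kcal/mol, four in five from +14.1 kcal/mol to +16.4 kcal/mol; this step's correction lies inside that range. A margin of 1.3 kcal/mol around the electronic barrier plus 15.4 kcal/mol took in at least four in five of these steps: keep it for a further step. Here: 23.3 kcal/mol by the sum, 23.4 kcal/mol by the calculation: 0.1 kcal/mol apart, inside the margin. B3LYP-D3(BJ)/def2-SVP puts this step's electronic barrier too low: on the same geometries ωB97M-V/def2-TZVP gives 15.4 kcal/mol.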